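`CN(C)C(=O)[C:6]1=[CH:13][CH2:1][CH2:9][CH:4]=[CH:7]1.Cl[C:8]#[CH:3]`

A dimethylamide group sits on C6 of the ring and a chlorine on C8 of the alkyne in `CN(C)C(=O)[C:6]1=[CH:13][CH2:1][CH2:9][CH:4]=[CH:7]1.Cl[C:8]#[CH:3]>>CN(C)C(=O)[c:6]1[cH:13][cH:1][cH:9][cH:4][cH:7]1.Cl[CH:8]=[CH2:3]`. The step drawn here, read from left to right, is a transfer of two hydrogens from a cyclohexadiene to an alkyne, drawn as one step. The ring of `CN(C)C(=O)[C:6]1=[CH:13][CH2:1][CH2:9][CH:4]=[CH:7]1` has six carbons, with its double bonds C6-C13 and C4-C7 joined through C7-C6. The reacting ring atoms are C1 and C9, neighbouring methylene carbons. C1 has C13 beside it, and C13 links it to the amide-bearing C6; C9 has C4 beside it, and C4 and C7 each carry one hydrogen and no other group. In `[CH:3]#[C:8]Cl`, C3-C8 is the triple bond, C8 bears the chlorine and C3 bears one hydrogen. H1 moves from C1 to C3 and H9 moves from C9 to C8: H1-C1 and C9-H9 break, H1-C3 and H9-C8 form. New in `CN(C)C(=O)[c:6]1[cH:13][cH:1][cH:9][cH:4][cH:7]1` is the benzene ring. New in `[CH2:3]=[CH:8]Cl` is the double bond C3-C8, with C8 bearing the chlorine and the former H9, and C3 bearing the former H1 and its original hydrogen. Gas phase, electronic energies, barriers from the separated molecules; the geometries come from B3LYP-D3(BJ)/def2-SVP. 21.4 kcal/mol at B3LYP-D3(BJ)/def2-SVP, 32.3 kcal/mol at ωB97M-V/def2-TZVP: this step's barrier moves by +10.9 kcal/mol between the two. In its class the 46 steps computed alike have a median move of +11.0 kcal/mol; the middle eight tenths reach from +10.8 kcal/mol to +11.4 kcal/mol: this step lies inside that span. What carries over to a next step computed alike is the barrier at B3LYP-D3(BJ)/def2-SVP plus the class's median, with an allowance of 0.4 kcal/mol, as an estimate of the barrier at ωB97M-V/def2-TZVP: in the class itself that held for eight of ten or more of the steps. With no median added, this step's two barriers, 21.4 kcal/mol and 32.3 kcal/mol, are 10.9 kcal/mol apart; the median puts the sum at 32.4 kcal/mol, a distance of 0.1 kcal/mol: within the allowance. None of the 46 steps counted is this step.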